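A: Here is the drawing, `[C:8]([C@H:3]1[NH:6][CH2:7][CH2:5][C@H:10]([CH2:2]1)[CH:9]1CCCCC1)(NC[C@@H](CO)O)=[O:4]`, and I start at its open end, a hydroxymethyl group on a carbon that bears a second hydroxyl.

B: From there a methylene leads to an amide nitrogen, and that nitrogen is bonded to C8, which carries O4 as its carbonyl oxygen.

A: C8 is bonded to C3, and C3 belongs to the ring C3-C2-C10-C5-C7-N6, a piperidine with H6 on its nitrogen, N6.

B: C10 holds C9, the attachment carbon of a cyclohexyl ring, and C2 is the methylene between C3 and C10. C3 and C10 are both stereocentres, and the carbon bearing the second hydroxyl is one as well.

A: The motion is a piperidine ring passing out of its chair.

B: What supplied the numbers for this motion?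

A: Behind both energies and geometries stands OrbMol v2, a neural network potential.

B: Which way do the ring's substituents point at the outset?

A: In the chair, C8 on C3 is equatorial, C9 on C10 is equatorial and H6 on N6 is axial.

B: What shapes does the ring take at the two ends of the step?

A: From the chair the ring moves to a twist-boat.

B: How does its pucker follow that path?

A: The ring's puckering amplitude moves from 0.54 Å through 0.61 Å at the saddle to 0.79 Å.

B: And what happens at N6, with H6 attached?

A: At the saddle point the total of the bond angles around N6 comes to 340°; it is about 335° in the chair and about 330° in the twist-boat.

B: Does the amide arm stay put while the ring moves?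

A: The group joined through C8-C3 turns as well.

B: What stands behind those geometries?

A: The potential was built to copy ωB97M-V in def2-TZVPD.

B: And how do the energies run?

A: Gas-phase electronic energy is meant, counted from the starting minimum. The path crosses a saddle point 9.6 kcal/mol above the start. The path was traced from one initial conformer.

B: Where does the step finish?

A: The step ends 4.3 kcal/mol above its start. The twist-boat then faces 5.3 kcal/mol for the reverse step.

B: What about the other chair of this ring?

A: The other chair lies beyond this step and was not computed.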